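What would a forecaster think first, on seeing the structures alone? The step is drawn as `NC(=O)[C@H]1C[C@H:5]2[N:3]=[N:2][C@@H:4]1[CH:8]=[N:7]2>>NC(=O)[C@H]1C[CH:5]=[N:7][CH:8]=[CH:4]1.[N:2]#[N:3]`. As drawn, from left to right, this step is a retro-Diels-Alder loss of dinitrogen from the bridged adduct of an azine and an alkene or allene.

What can be read off before anything is estimated? The reactant is bicyclic. Its bridgeheads are C4 and C5, and three bridges of two atoms each join them: N2 and N3, then C8 and N7, then the amide-bearing carbon and a methylene carbon. The amide-bearing carbon is bonded to C4, and the methylene carbon is bonded to C5. The drawing demands that C4-N2 and N3-C5 break. N2 and N3 leave as dinitrogen, and the double bond between them becomes a triple bond. What stays behind is a six-membered ring in which N7-C8 drops to a single bond, while C5-N7 and C4-C8 rise to double bonds. The amide group stays on its carbon.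

What can a mind do with that drawing alone? The forecaster reasoned that the triple bond of dinitrogen would be the main driving force. It reasoned that the new ring would not be aromatic. The forecaster concluded that its estimate of the barrier should lean upward. On the geometry, the forecaster pictured both carbon-nitrogen bonds stretched beyond their resting lengths at the transition state. It judged that such a structure would lie between the bonded reactant and the separated products. The forecaster concluded that the transition state should be central. The forecaster guessed one figure for the barrier and one for each of the two lengths.

What has to be known to weigh all this? Three things: how far each breaking bond has stretched, how much of each bond remains, and how high the climb is. None of them can be settled from the drawing, so each needs its own number.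

Where do the two bonds start? The calculation has C4-N2 at 1.51 Å at the reactant end of the path and N3-C5 at 1.51 Å. And how far has the first of them gone at the top of the path? The optimised structure has C4-N2 at 1.87 Å at the transition state. The forecast of 2.12 Å for C4-N2 was 0.25 Å too long. The other bond needs the same question. The same structure has N3-C5 at 1.77 Å. The forecast of 2.20 Å for N3-C5 was 0.43 Å too long.

Lengths are one measure, and bond orders are another: charges are IAO charges and bond orders are Wiberg bond orders in the IAO basis, at B3LYP-D3(BJ)/def2-SVP. How much of each breaking bond remains? The structure carries a bond order of 0.55 for C4-N2 at the transition state and a bond order of 0.61 for N3-C5. What of the bonds that the drawing changes around them? The ring shows a bond order of 1.26 for C4-C8, a bond order of 1.26 for C5-N7 and a bond order of 1.58 for N7-C8. Between the departing nitrogens stands a bond order of 2.34 for N2-N3.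

Has charge moved on those two nitrogens? They carry a charge of -0.10 e on N2 at the reactant end of the path and a charge of -0.10 e on N3. The calculation then has a charge of -0.06 e on N2 at the transition state and a charge of -0.05 e on N3.

How far along their whole change do the breaking bonds stand? C4-N2 stands at 41% of its change in bond order, and N3-C5 stands at 35% of its change in bond order. On average the two breaking bonds stand at 38% of their change in bond order. The blind forecast that the transition state would be central does not hold: the transition state is early.

How many stages lie between the two ends? The path runs in one stage. That leaves the energy, and the convention has to come before the number: what follows is electronic energy at ωB97X-D/def2-TZVP on geometries from B3LYP-D3(BJ)/def2-SVP in the gas phase, with each barrier counted from the minimum at the reactant end of the path, wherever nothing else is named. How much energy does the whole step involve? The step comes with a reaction energy that comes to -36.7 kcal/mol between the minima at the two ends of the path, in electronic energy at ωB97X-D/def2-TZVP//B3LYP-D3(BJ)/def2-SVP in the gas phase. What remains is the climb itself. The path has a barrier that comes to 10.9 kcal/mol above the minimum at the reactant end of the path, in electronic energy at ωB97X-D/def2-TZVP//B3LYP-D3(BJ)/def2-SVP in the gas phase. The blind forecast of 28.0 kcal/mol for the barrier in electronic energy above the minimum at the reactant end of the path at ωB97X-D/def2-TZVP//B3LYP-D3(BJ)/def2-SVP in the gas phase was 17.1 kcal/mol too high.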